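`C[C:6]#[CH:5].N#CC[S:4][OH:2]>>C/[CH:6]=[CH:5]/[S@@:4](CC#N)=[O:2]`

`C[C:6]#[CH:5].C1CC1[S:4][OH:2]>>C/[CH:6]=[CH:5]/[S@:4](C1CC1)=[O:2]`

The two reactions drawn here belong to one class: read from left to right, each is a syn addition of a sulfenic acid to an alkyne over five centres, giving the vinyl sulfoxide.

In both reactions the alkyne is propyne, whose terminal carbon C5 carries a hydrogen and whose internal carbon C6 carries the methyl group. In both, the second molecule is a sulfenic acid, in which S4 is bonded to O2 and O2 to H2. H2 passes from O2 to C6: the O2-H2 bond breaks and the C6-H2 bond forms. In the same step the new C5-S4 bond forms, the S4-O2 bond goes from single to double, and the C6-C5 triple bond of the alkyne appears as a double bond in the product. The one group that is changed sits directly on S4, an atom that gains a bond: the cyanomethyl member carries a cyanomethyl group there, and the cyclopropyl member a cyclopropyl ring. Each product is a vinyl sulfoxide, in which S4 holds O2, C5 of the propenyl chain and its own unchanged group.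

Both kinds of energy are computed on one set of geometries, optimised at B3LYP-D3(BJ)/def2-SVP, with the harmonic frequencies from there; the level B3LYP-D3(BJ)/def2-SVP and the gas phase apply to every barrier here; the two barriers have the same kind of zero: the separated molecules; gaps of 1.0 kcal/mol or less are left uncalled; a free energy here means 298.15 K and an ideal gas at 1 atm for every molecule; the free energy, unlike the electronic energy, counts that two separate molecules give up free motion to reach one saddle point. In electronic energy the calculation gives 13.1 kcal/mol for the cyanomethyl member and 11.8 kcal/mol for the cyclopropyl member, a gap of 1.3 kcal/mol with the cyclopropyl member as the lower. For the cyanomethyl member the barrier in free energy is 22.6 kcal/mol, for the cyclopropyl member it is 21.7 kcal/mol; with 0.9 kcal/mol between the two, the barriers are too close to call. From electronic energy to free energy the cyanomethyl member's barrier moves by +9.5 kcal/mol and the cyclopropyl member's by +9.9 kcal/mol: the gap (the cyclopropyl member's barrier less the cyanomethyl member's) goes from -1.3 kcal/mol to -0.9 kcal/mol and so moves by 0.4 kcal/mol. With 274 pairs of 197 reactions of this class counted, a gap moves by 0.3 kcal/mol in the median where a barrier moves by 10.3 kcal/mol (sizes alone), and by 0.7 kcal/mol or less in eight pairs of ten; among the 119 pairs with a called gap in electronic energy the order is the same in free energy for 101, the other way round for none and too close to call for 18; this pair is among those counted. Turning to a further pair of the class, the gap in electronic energy carries over to free energy as it is, within 0.7 kcal/mol in eight cases of ten; a single barrier is another matter: its median move, 10.3 kcal/mol, is at least twice the gap's, 0.3 kcal/mol; these numbers leave aside how near the harmonic treatment comes to the truth. The gap of this pair moves by 0.4 kcal/mol, which lies within the 0.7 kcal/mol that covers eight cases of ten; the pair's order, called in electronic energy, comes too close to call in free energy.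

How often such an estimate holds was counted on some computed cases of the class; for further cases it may hold less often.

On the same geometries the more reliable ωB97M-V/def2-TZVP gives electronic barriers of 19.3 kcal/mol for the cyanomethyl member and 19.0 kcal/mol for the cyclopropyl member. By those values the two barriers are too close to rank.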